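Notes for later, on a step with one molecule going in: `O[C:3]1=[C:5](O)C[CH2:2][C:9]1=[O:1]>>O[C:3](=[C:9]=[O:1])[C:5]1(O)C[CH2:2]1`. Around the reacting atoms as drawn: C3 and C5 each carry a hydroxyl group and are joined by the ring's carbon-carbon double bond, C9 is the ketone carbon next to C3, with O1 on it, and C2 is a methylene carbon bonded to C9. A carbon-carbon bond forms, a carbon-carbon bond breaks, a carbon-carbon single bond becomes a double bond and a carbon-carbon double bond becomes a single bond: this step and the other members of its class, steps that start from one molecule, taken from two public data sets and computed anew, share this pattern of bonds. Of a structure only the changing bonds, and which of them have an atom in common, decide on membership; 10 non-hydrogen atoms is the largest member's size. The reactant is a cyclopentenone, a five-membered carbon ring running C3, C5, an unlabelled methylene carbon, C2, C9. That unlabelled carbon links C5 to C2, so these two atoms stand two bonds apart through it. C2-C5 forms and C2-C9 breaks. C3-C9 rises to a double bond and C3-C5 drops to a single bond. At the saddle point four of the labelled atoms form a ring, and the other one, O1, lies outside it. New in the product are a three-membered ring of C2, C5 and the unlabelled methylene carbon, and a ketene unit in which C9 is doubly bonded to both C3 and O1. C5 now bears its hydroxyl group, C3 and its two ring neighbours, and C3 bears its hydroxyl group, C5 and C9. B3LYP-D3(BJ)/def2-SVP, gas phase, for energies, geometries and harmonic frequencies alike; in this class one molecule passes through the saddle point, and both barriers count from the minimum at the reactant end of the path. Zero-point energy is what a molecule's vibrations keep at absolute zero; a barrier takes in its change from starting point to saddle point. This step's barrier goes from 82.5 kcal/mol in electronic energy to 79.6 kcal/mol with zero-point energy: by -2.9 kcal/mol. -2.6 kcal/mol is the median correction over 812 of the class's steps, and -3.5 kcal/mol to -1.4 kcal/mol holds four in five of them; the step told here lies inside that range. Taking 2.6 kcal/mol off the electronic barrier of each of these steps gave the one with zero-point energy to within 1.2 kcal/mol in at least four cases in five: the margin to keep. Here: 82.5 kcal/mol less 2.6 kcal/mol leaves 79.9 kcal/mol, against 79.6 kcal/mol computed: 0.3 kcal/mol apart, inside the margin.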